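`CC[CH2:6][S:9][S@:7](C(C)C)=[O:3]`

We begin with the ring of five atoms in which the bonds change: H6, C6, S9, S7 and O3. Let us write the step out in full, with those labels on it, all but the hydrogen's: `CC[CH2:6][S:9][S@:7](C(C)C)=[O:3]>>CC[CH:6]=[S:9].CC(C)[S:7][OH:3]`. As drawn, from left to right, this step is a syn elimination of a thiosulfinate over five centres, giving a thiocarbonyl compound and a sulfenic acid.

On the left, C6 carries an ethyl group and H6, and it is joined to S9. S9 is joined to S7, and S7 carries an isopropyl group and O3. Going across the arrow, we can read the changes off the drawing. H6-O3 forms. H6-C6 breaks, and S9-S7 breaks as well. C6-S9 rises to a double bond, and S7-O3 drops to a single bond. So H6 ends on O3, and the two sulfur atoms end in separate molecules, `CCC=S` and `CC(C)SO`.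

We keep the board in front of us and ask one thing at a time. Before we follow the path, we fix our terms. Unless something else is named, an energy here is an electronic energy at B3LYP-D3(BJ)/def2-SVP in the gas phase and a barrier is counted from the minimum at the reactant end of the path. Also, by bond order is meant the Wiberg bond order in the IAO basis.

We follow the path from the reactant end with our eye on H6-O3, H6-C6 and S9-S7, and once 1% of the stretch of the path in which the bonds change lies behind, the electronic energy at B3LYP-D3(BJ)/def2-SVP in the gas phase has come to 2.2 kcal/mol above the minimum at the reactant end of the path; H6-O3 measures 1.98 Å (bond order 0.05), H6-C6 measures 1.11 Å (0.89), S9-S7 measures 2.31 Å (0.71).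

Where on this stretch does the transition state lie? The transition state comes at 51% of the stretch of the path in which the bonds change. How high does the path stand at that point? The calculation gives a barrier of 16.8 kcal/mol at B3LYP-D3(BJ)/def2-SVP in the gas phase, in electronic energy, above the minimum at the reactant end of the path. Beside it we place a barrier of 27.7 kcal/mol at ωB97M-V/def2-TZVP//B3LYP-D3(BJ)/def2-SVP in the gas phase, in electronic energy, above the minimum at the reactant end of the path. How far have the bond changes come at the transition state? Judged by how far the bond changes have come at the transition state, 55% on average (under 40% early, over 60% late), the transition state is central; the per cent of the stretch says where it lies on the way, which is another measure.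

Now the two bonds to H6. Do H6-C6 and H6-O3 change one after the other, or do they move as a pair? Along the path H6-C6 and H6-O3 change together. At the transition state, which of H6-C6 and H6-O3 has come further? At the transition state, H6-C6 and H6-O3 are about equally far along. And the sulfur-sulfur link, S9-S7: by what point on the stretch has it made half of its change? S9-S7 has made half of its change by 50% of the stretch of the path in which the bonds change. Along the path the bonds change in one stage.

We come back to H6-O3, H6-C6 and S9-S7 once more, and once 76% of the stretch of the path in which the bonds change lies behind, the electronic energy at B3LYP-D3(BJ)/def2-SVP in the gas phase has come to 11.5 kcal/mol above the minimum at the reactant end of the path; H6-O3 measures 1.00 Å (bond order 0.75), H6-C6 measures 1.82 Å (0.11), S9-S7 measures 2.73 Å (0.21). From the point at 76% of that stretch the energy has 3.3 kcal/mol yet to fall to the minimum at the product end of the path. The step carries a reaction energy of 8.2 kcal/mol at B3LYP-D3(BJ)/def2-SVP in the gas phase, in electronic energy, between the minima at the two ends of the path. The def2-SVP basis is too small for the bonds of oxidised sulfur. B3LYP-D3(BJ)/def2-SVP puts this step's reaction energy too low: on the same geometries ωB97M-V/def2-TZVP gives +17.1 kcal/mol.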